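Notes to self on one step, drawn as `C[S:3]C(F)(F)F.Fc1ccc([C:9](=[O:7])[O:5][OH:2])cc1>>C[S@:3](C(F)(F)F)=[O:2].Fc1ccc([C:9]([OH:7])=[O:5])cc1`.

The forecaster thought that S3 would be a poor nucleophile because the trifluoromethyl group should pull on its lone pairs. The forecaster expected the methyl group to offer only modest compensation.

The step drawn here, read from left to right, is an oxidation of a sulfide or thiophene at sulfur by a peracid.

To keep the names straight: partner A is `C[S:3]C(F)(F)F`, which bears S3, and partner B is `[O:7]=[C:9]([O:5][OH:2])c1ccc(F)cc1`, which bears O2, H2, O5, O7 and C9.

Now the drawing, atom by atom. S3 carries a methyl group and the trifluoromethyl group, and it keeps both on the right-hand side, where it has gained O2 as a new neighbour. In partner B, C9 sits on a benzene ring with fluorine para to it. C9 bears O7 as the carbonyl oxygen and O5 as the inner oxygen of the peroxy chain, and O2 stands at the outer end of that chain holding H2. Two bonds form, S3-O2 and H2-O7, and two break, O2-H2 and O2-O5. C9-O7 drops to a single bond and O5-C9 rises to a double bond, so O5 is the carbonyl oxygen of the acid on the right and the former H2 sits on O7.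

Back to the reasoning from the structures. The forecaster pictured the lone pair on S3 attacking O2. The forecaster judged partner B a reasonably good electrophile, and it reasoned that the mismatch lay on the sulfur side. The forecaster reasoned that the barrier should carry a penalty for the weak sulfur. The forecaster reasoned that a weak nucleophile would push the transition state later along the path. It expected S3 to have to come closer and the peroxide to be cleaved further before the saddle point. The forecaster expected O2-O5 to be stretched substantially and S3-O2 to be fairly short already. The forecaster expected S3-O2 to stay clearly longer than in the product. The forecaster concluded that the transition state would be late.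

On to the calculation, and to the geometry at the top of the path. The optimised structure has a single imaginary frequency of 374i cm-1, and the path has a single stage.

Start with the bond at sulfur. The calculation has an S3-O2 distance of 2.04 Å at the transition state. The forecast of 2.00 Å for S3-O2 was 0.04 Å too short, which counts as a hit. The same two atoms finish with an S3-O2 distance of 1.52 Å at the product end of the path.

Next, the peroxide link. It starts with an O2-O5 distance of 1.42 Å at the reactant end of the path, and the transition state has an O2-O5 distance of 1.89 Å at the transition state. The forecast of 1.90 Å for O2-O5 was 0.01 Å too long, which counts as a hit.

Then the proton. It starts on O2 with an O2-H2 distance of 0.99 Å at the reactant end of the path, and H2-O7 at the transition state, 1.57 Å, is longer than O2-H2, 1.02 Å.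

How far has each bond got? One convention for what comes now: by bond order is meant the Wiberg bond order in the IAO basis, by charge the IAO charge, at B3LYP-D3(BJ)/def2-SVP.

The pair of heavy-atom bonds shows an S3-O2 bond order of 0.51 at the transition state and an O2-O5 bond order of 0.45. The two bonds to the proton show an O2-H2 bond order of 0.68 and an H2-O7 bond order of 0.18. Around C9 the structure has an O5-C9 bond order of 1.33 and a C9-O7 bond order of 1.52. As progress, S3-O2 has covered 43% of the way to its product bond order, and O2-O5 has covered 54% of the way to its product bond order. For the proton, O2-H2 has covered 14% of the way to its product bond order, and H2-O7 has covered 18% of the way to its product bond order. On average the four forming and breaking bonds stand at 32% of their change in bond order. The blind forecast that the transition state would be late does not hold: the saddle point is early.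

Now the sequence of events. Along the path S3-O2 changes before O2-H2, and along the path H2-O7 lags behind O2-O5. For the proton's two bonds, along the path H2-O7 and O2-H2 change together.

What moves in the crossing itself? S3-O2 makes up 48% of the stretching of the four forming and breaking bonds in the imaginary mode, and O2-O5 makes up 45% of the stretching of the four forming and breaking bonds in the imaginary mode. The proton's share is small print: H2-O7 makes up 5% of the stretching of the four forming and breaking bonds in the imaginary mode, and O2-H2 makes up 1% of the stretching of the four forming and breaking bonds in the imaginary mode.

Where does the charge go? Compare 0.12 e on S3 at the reactant end of the path with 0.47 e on S3 at the transition state. On the peroxide side stand -0.33 e on O2 at the reactant end of the path and -0.47 e on O2 at the transition state. Then come -0.16 e on O5 at the reactant end of the path and -0.37 e on O5 at the transition state. Between the molecules, partner A has given up 0.49 e of charge at the transition state, and partner B has taken up 0.49 e of charge at the transition state.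

Energies now. Unless something else is named, an energy here is a free energy (harmonic, 1 atm) at ωB97M-V/def2-TZVP on geometries from B3LYP-D3(BJ)/def2-SVP in the gas phase, and a barrier is counted from the complex of the two partners.

What does it cost to bend each partner into its shape at the top? The electronic distortion energy of partner B at B3LYP-D3(BJ)/def2-SVP in the gas phase, 32.1 kcal/mol, is larger than that of partner A, 1.1 kcal/mol. The 1.1 kcal/mol of electronic energy to distort partner A, the 32.1 kcal/mol of electronic energy to distort partner B and the electronic interaction energy of -21.3 kcal/mol between them add up to the barrier of 11.9 kcal/mol in electronic energy above the separated molecules at B3LYP-D3(BJ)/def2-SVP in the gas phase.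

Across the whole path the calculation has a reaction energy in free energy (harmonic, 1 atm) between the minima at the two ends of the path at ωB97M-V/def2-TZVP//B3LYP-D3(BJ)/def2-SVP in the gas phase that comes to -42.1 kcal/mol.

And how high is the step itself? The climb comes out as a barrier in free energy (harmonic, 1 atm) above the complex of the two partners at ωB97M-V/def2-TZVP//B3LYP-D3(BJ)/def2-SVP in the gas phase that comes to 25.9 kcal/mol. The blind forecast of 27.0 kcal/mol for the barrier in free energy (harmonic, 1 atm) above the complex of the two partners at ωB97M-V/def2-TZVP//B3LYP-D3(BJ)/def2-SVP in the gas phase was 1.1 kcal/mol too high, which counts as a hit.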